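Two bonds have to be made in `CC(=O)[N-:7][N+:5](C)=[CH2:4].C/[CH:3]=[CH:2]/C=O>>CC(=O)[N:7]1[N:5](C)[CH2:4][C@@H:2](C=O)[C@@H:3]1C`: C4-C2 and N7-C3. As drawn, from left to right, this step is a 1,3-dipolar cycloaddition of an azomethine imine to an alkene. The azomethine imine is `[CH2:4]=[N+:5](C)[N-:7]C(C)=O`, and its three-atom chain is N7, N5, C4. N7 carries the formal negative charge and an acetyl group. N5 carries the formal positive charge and a methyl group. C4 is a methylene end, joined to N5 by a double bond. The alkene is `C/[CH:3]=[CH:2]/C=O`, with a trans double bond between C2 and C3. C2 bears a formyl group and one hydrogen, and C3 bears a methyl group and one hydrogen. The new bond C4-C2 joins the methylene end to the carbon with the formyl group, and the new bond N7-C3 joins the nitrogen with the acetyl group to the carbon with the methyl group. C4-N5 drops to a single bond, and C2-C3 drops to a single bond. The product has a new five-membered ring of N7, N5, C4, C2 and C3, with no formal charge on either nitrogen, and C2 and C3 are now stereocentres. The saddle point of the step is exo, with formyl as the reference group, and s-trans. Measured from the separated molecules, the two barriers share one level, B3LYP-D3(BJ)/def2-SVP in the gas phase, which also gave geometries and harmonic frequencies; in this class two molecules meet at the saddle point. No vibration is ever at rest; what all of them keep at absolute zero is the zero-point energy, and its change enters the barrier. This step has an electronic barrier of 4.4 kcal/mol; with zero-point energy it stands at 6.1 kcal/mol: a correction of +1.7 kcal/mol. +1.5 kcal/mol is the median correction over 101 of the class's steps, and +1.2 kcal/mol to +1.7 kcal/mol holds four in five of them; the step told here lies at the upper end of that range. For a further step of the class: its electronic barrier plus 1.5 kcal/mol, margin 0.3 kcal/mol: enough in at least four of five counted steps. Here: 5.9 kcal/mol by the sum, 6.1 kcal/mol by the calculation: 0.2 kcal/mol apart, inside the margin.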